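The bonds to make and break, by atom label, in `[CH:3]#[N+:7][CH2-:9].COC(=O)c1ccc([C:1]#[C:4]C)cc1>>COC(=O)c1ccc([C:1]2=[C:4](C)[CH:3]=[N:7][CH2:9]2)cc1`: C3-C4 and C9-C1 have to be made, and no bond has to be broken.

The step drawn here, read from left to right, is a 1,3-dipolar cycloaddition of a nitrile ylide to an alkyne.

Left side, small molecule first. The ylide is a chain of three atoms, C3, N7 and C9, with the nitrogen in the middle. C3 carries one hydrogen and is triply bonded to N7. N7 has a formal plus charge and a single bond to C9. C9 carries two hydrogens and a formal minus charge.

The other reactant is an internal alkyne, with C1 and C4 as its two triply bonded carbons. C1 carries a benzene ring, and that ring has a methyl ester group para to C1. C4 carries a methyl group. Neither C1 nor C4 has a hydrogen.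

Right side: one neutral molecule with no formal charges, holding every atom of both reactants. C3-C4 is a new bond, and C9-C1 is a new bond. Each joins an end carbon of the ylide to a carbon of the alkyne. The drawing fixes the orientation: the methyl-bearing C4 is joined to C3, which has the hydrogen, and the aryl-bearing C1 is joined to C9, which has the two hydrogens. The five-membered ring that closes contains C1, C4, C3, N7 and C9, with one nitrogen. C4-C1, a triple bond on the left, is a double bond in this ring. The triple bond between C3 and N7 is drawn as a double bond here as well.

The energies are electronic, in the gas phase; only the level of the energy changes: the geometries are those of B3LYP-D3(BJ)/def2-SVP; by reaction energy is meant the difference between the separate, relaxed molecules of the two sides. The reaction energy of this step is -89.6 kcal/mol at B3LYP-D3(BJ)/def2-SVP, -93.0 kcal/mol at ωB97M-V/def2-TZVP; that is a shift of -3.4 kcal/mol. Over 296 counted steps of this class, the shift has a median of -2.9 kcal/mol, eight of ten from -4.5 kcal/mol to -2.2 kcal/mol; this step, one of those counted, lies inside that span. As to a further step of the class, take 2.9 kcal/mol off the value at B3LYP-D3(BJ)/def2-SVP, and the result estimates its reaction energy at ωB97M-V/def2-TZVP; the margin is 1.6 kcal/mol (how far the span above reaches from its median); the margin tells how well the one level can stand in for the other in this class, not how accurate either is. On this step: -89.6 kcal/mol less 2.9 kcal/mol gives -92.5 kcal/mol, where ωB97M-V/def2-TZVP gives -93.0 kcal/mol; the difference, 0.5 kcal/mol, is inside the margin.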